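In `CC(C)(C)[CH:3]=[N+:6]=[N-:5].COC(=O)[C:1]#[C:7]C(F)(F)F>>COC(=O)[C:1]1=[C:7](C(F)(F)F)[N:5]=[N:6][C@@H:3]1C(C)(C)C` two bonds form, C3-C1 and N5-C7, and no bond breaks. C3-N6 drops to a single bond, and C1-C7 drops to a double bond.

Which atoms carry these changes? The diazo compound `CC(C)(C)[CH:3]=[N+:6]=[N-:5]` has a chain of three atoms. C3 bears the tert-butyl group and one hydrogen and is double-bonded to N6, the central nitrogen, which has the formal positive charge. N5 is the terminal nitrogen and has the formal negative charge. The alkyne `COC(=O)[C:1]#[C:7]C(F)(F)F` has a triple bond between C1 and C7. C1 bears the ester group, and C7 bears the trifluoromethyl group.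

Which end of the one partner meets which end of the other? As drawn, the carbon end of the diazo chain, C3, joins the ester-bearing C1. The terminal nitrogen N5 joins the trifluoromethyl-bearing C7. The carbon with the tert-butyl group thus ends up next to the carbon with the ester group.

What does the product look like? In `COC(=O)[C:1]1=[C:7](C(F)(F)F)[N:5]=[N:6][C@@H:3]1C(C)(C)C` a ring of five atoms runs C1, C7, N5, N6, C3 and back to C1. It holds a double bond between C1 and C7 and a double bond between N5 and N6, and its two nitrogens carry no formal charge. C3 keeps its hydrogen and its tert-butyl group and is a stereocentre as drawn.

What connects the two ends of the step? One saddle point does, and at the saddle point the reacting atoms, three carbons and two nitrogens, form a ring of five atoms.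

How high is that saddle point?

Energies are electronic, at B3LYP-D3(BJ)/def2-SVP; the barrier is counted from the complex of the two partners; each number in a solvent rests on single points at the gas-phase geometries and is set against the gas phase; 0.5 kcal/mol or less counts as about the same. For this step the calculation finds a barrier of 9.3 kcal/mol in the gas phase.

In the conductor-like model acetonitrile lowers the barrier by 1.3 kcal/mol and toluene lowers it by 0.7 kcal/mol. In SMD acetonitrile lowers the barrier by 1.3 kcal/mol and toluene lowers it by 0.6 kcal/mol. Which of the two continuum models is used, the conductor-like one or SMD, moves the barrier by no more than 0.5 kcal/mol for either solvent.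

By charge is meant the IAO charge. The labelled atoms are C3 of the diazo carbon, N5 and N6 of the diazo chain, and the two alkyne carbons C1 and C7, and at them C3-C1 and N5-C7 form, C3-N6 drops to a single bond and C1-C7 drops to a double bond. Signs aside, the labelled atoms bear 0.16 e less charge at the transition state than at the reactant end of the path. Of every 100 steps computed alike whose labelled atoms bear over 0.10 e less charge, signs aside, at the transition state, acetonitrile in the conductor-like model lowers the barrier in 31, leaves it about the same in 36 and raises it in 33: this step is one of the 31 with the lower barrier; in SMD acetonitrile lowers this step's barrier.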